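In `O=[C:6]=[CH2:1].C[Si](C)(C)[CH:2]=[C:4]=O>>C[Si](C)(C)[C@@H:2]1[C:6](=O)[CH2:1][C:4]1=O`, the bonds to be made are C1-C4 and C6-C2. As drawn, from left to right, this step is a [2+2] cycloaddition of two ketenes to a cyclobutane-1,3-dione.

Does any bond break outright? As drawn, none does. C1-C6 drops to a single bond, and C2-C4 drops to a single bond.

What are the two molecules? One is `[CH2:1]=[C:6]=O`, ketene itself. Its C1 is a methylene end carrying two hydrogens, and its C6 is the central carbon of the chain, doubly bonded to C1 on one side and to an oxygen on the other. The other is `C[Si](C)(C)[CH:2]=[C:4]=O`, trimethylsilyl ketene. Here C4 is the central carbon, doubly bonded to C2 and to an oxygen. C2 is the end carbon, and it carries one hydrogen and the trimethylsilyl group, attached through silicon.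

Which carbon meets which? Each new bond runs from an end carbon of one molecule to the central carbon of the other. The methylene end C1 meets C4, and the silyl-bearing end C2 meets C6. Of the four reacting atoms, C2 alone carries a group beyond hydrogen and oxygen.

What is new in the product? The four carbons now form a four-membered ring, in the order C1, C4, C2, C6. C4 and C6 are ring carbonyl carbons, each bearing its oxygen. C1 is a ring methylene, C2 bears its hydrogen and the trimethylsilyl group, and each of these two lies between the carbonyl carbons.

Counted from the separated molecules: electronic energies, gas phase, geometries from B3LYP-D3(BJ)/def2-SVP throughout.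

The barrier of this step: 27.1 kcal/mol at B3LYP/def2-SVP; 22.2 kcal/mol at B3LYP-D3(BJ)/def2-SVP; the move, -4.9 kcal/mol.

In its class, 99 steps computed alike, the same change comes to -6.1 kcal/mol in the median and to between -8.0 kcal/mol and -4.8 kcal/mol in eight of ten: this step lies inside that span.

A next step of this class computed alike: its barrier at B3LYP/def2-SVP plus the class's median, give or take 1.9 kcal/mol, is what to expect at B3LYP-D3(BJ)/def2-SVP: it held in eight of ten or more of these steps.

For this step too the sum came within the allowance: 21.0 kcal/mol, 1.2 kcal/mol from its barrier at B3LYP-D3(BJ)/def2-SVP.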